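The bonds to make and break, named by their labels, can be read from the reaction as drawn: `N#C[C:4]#[N+:1][O-:2].CS[CH:7]=[CH2:8]>>CS[C@H:7]1[O:2][N:1]=[C:4](C#N)[CH2:8]1`. As drawn, from left to right, this step is a 1,3-dipolar cycloaddition of a nitrile oxide to an alkene.

Two bonds have to be made, C4-C8 and O2-C7, and in the drawing no bond breaks outright. The change in the bonds already present is this: C4-N1 drops to a double bond, and C8-C7 drops to a single bond.

The nitrile oxide `N#C[C:4]#[N+:1][O-:2]` is a short chain. A cyano group sits on C4, C4 is triply bonded to N1, and N1 is singly bonded to O2. N1 carries the formal plus charge and O2 the formal minus charge, so the molecule as a whole is neutral. C4 has no hydrogen, and the carbon and nitrogen of its cyano group take no part in the bond changes.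

The alkene `[CH2:8]=[CH:7]SC` is a small molecule. C7 bears one hydrogen and a sulfur atom, and that sulfur carries a methyl group. C8 is a methylene end with two hydrogens. The sulfur and its methyl group also stay outside the bond changes.

The oxygen end of the nitrile oxide meets the sulfur-bearing carbon, and its carbon end meets the methylene end. At the saddle point the reacting atoms C4, N1, O2, C7 and C8 form a ring of five atoms.

The product `CS[C@@H:7]1[CH2:8][C:4](C#N)=[N:1][O:2]1` has a new ring of five atoms and no formal charges. C4 keeps the cyano group in that ring, and C7 now bears sulfur, hydrogen and the ring oxygen, which makes it a stereocentre, drawn as one configuration.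

The geometries come from B3LYP-D3(BJ)/def2-SVP; the barriers, electronic energies in the gas phase, count from the separated molecules. The barrier of this step: 10.8 kcal/mol at B3LYP/def2-SVP; 5.0 kcal/mol at B3LYP-D3(BJ)/def2-SVP; the move, -5.8 kcal/mol. In its class, 1,453 steps computed alike, the same change comes to -7.7 kcal/mol in the median and to between -9.1 kcal/mol and -6.3 kcal/mol in eight of ten: this step lies over the upper end of that span. In eight of ten or more of these steps the class's median, added to the barrier at B3LYP/def2-SVP, gave the barrier at B3LYP-D3(BJ)/def2-SVP to within 1.4 kcal/mol: on a next step of the class computed alike allow for that much. On this step itself 10.8 kcal/mol with the median added gives 3.1 kcal/mol, 1.9 kcal/mol from the 5.0 kcal/mol at B3LYP-D3(BJ)/def2-SVP: outside that allowance.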